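What is the barrier of this step at two levels of theory on one set of geometries, where does the step stand among the steps of its class, and what allowance does that give for a next step of the class?

The groups at the reacting atoms can be read off the reaction as drawn: `C/[N+:3]([CH2-:6])=[CH:2]\C#N.Br[C:5]#[CH:4]>>C[N:3]1[CH2:6][C:5](Br)=[CH:4][C@@H:2]1C#N`.

As drawn, from left to right, this step is a 1,3-dipolar cycloaddition of an azomethine ylide to an alkyne.

The ylide is built around N3, which carries a methyl group and a formal positive charge. N3 has two other carbon neighbours. C6 is a methylene end with a formal negative charge, and the molecule as a whole is neutral. C2 is joined to N3 by a double bond and bears one hydrogen and a cyano group. The alkyne has only two carbons: C5 carries a bromine, C4 carries a hydrogen, and C4-C5 is the triple bond between them. The cyano group therefore stands directly on one reacting end of the ylide, and the bromine directly on one reacting end of the alkyne.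

The labels say which ends meet: C2 bonds to C4, the carbon with the hydrogen, and C6 bonds to C5, the carbon with the bromine. Two bonds form, C2-C4 and C6-C5, and C4-C5 drops to a double bond and C2-N3 to a single bond. The methyl group, the cyano group and the bromine all stay on the atoms that carry them in the reactants.

New in the product is a five-membered ring of N3, C6, C5, C4 and C2. N3 now bears no formal charge, C6 is a ring methylene, and C2 is a stereocentre with one configuration as drawn.

Geometries from B3LYP-D3(BJ)/def2-SVP; on them electronic energies in the gas phase, barriers from the complex of the two partners.

A complex of the two molecules lies 6.2 kcal/mol below them at B3LYP-D3(BJ)/def2-SVP, and the saddle point 1.0 kcal/mol below them: counted from the separated molecules the barrier would be negative, so the barriers here count from the complex.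

The depth of the complex is no sharp number here: in a double-zeta basis close partners borrow each other's basis functions, and that lowers both the complex and the transition state by a few kcal/mol against the separated molecules.

5.2 kcal/mol at B3LYP-D3(BJ)/def2-SVP, 6.0 kcal/mol at B3LYP-D3(BJ)/def2-TZVP: this step's barrier moves by +0.8 kcal/mol between the two.

In its class, 137 steps computed alike, the same change comes to +0.9 kcal/mol in the median and to between +0.2 kcal/mol and +1.4 kcal/mol in eight of ten: this step lies inside that span.

Add the class's median to a barrier at B3LYP-D3(BJ)/def2-SVP: in eight of ten or more of these steps the sum lay within 0.7 kcal/mol of the barrier at B3LYP-D3(BJ)/def2-TZVP; on a next step of the class allow for as much.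

For this step the sum is 6.1 kcal/mol and the barrier at B3LYP-D3(BJ)/def2-TZVP 6.0 kcal/mol: 0.1 kcal/mol apart, within the allowance; taken as it is, the barrier at B3LYP-D3(BJ)/def2-SVP misses that at B3LYP-D3(BJ)/def2-TZVP by 0.8 kcal/mol; this step is itself among the 137 steps counted.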